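`C[NH:4][C@H:5](C#N)CO`

Take the bond you have to make, N4-H5, and the bond you have to break, C5-H5, and find both in this reaction: `C[NH:4][C@H:5](C#N)CO>>C[NH2+:4][C-:5](C#N)CO`. The class of this step gathers steps that start from one molecule, drawn from two public data sets and recomputed alike, in each of which, as here, a hydrogen-nitrogen bond forms and a carbon-hydrogen bond breaks. The sorting looks at the changing bonds and at which of them share an atom, at nothing beyond in the molecule; the members hold up to 9 non-hydrogen atoms.

What is the starting molecule? It is one neutral open-chain amine, and you can read it outward from N4. N4 carries a methyl group and one hydrogen of its own, and it is bonded directly to C5. What does C5 carry? Four different partners: N4, H5, a cyano group and a hydroxymethyl group, and the drawing marks C5 as a stereocentre. Where must H5 end up? On N4, the direct neighbour of C5. The hydrogen passes between two atoms that are bonded to each other: C5-H5 breaks and N4-H5 forms in the same step, with no second molecule drawn to carry it. What is new in the product? N4 now bears two hydrogens, the former H5 among them, and a formal positive charge; C5 now bears a formal negative charge and three bonds, with its stereo mark gone.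

Barriers from the minimum at the reactant end of the path, in electronic energy, in the gas phase, on geometries optimised at B3LYP-D3(BJ)/def2-SVP. The barrier of this step: 61.1 kcal/mol at B3LYP-D3(BJ)/def2-SVP; 64.1 kcal/mol at ωB97M-V/def2-TZVP; the move, +3.0 kcal/mol. The class's own record, 223 steps computed alike: a median move of -0.8 kcal/mol, eight of ten from -2.2 kcal/mol to +1.9 kcal/mol: this step lies over the upper end of that span. A median move of -0.8 kcal/mol is less than the scatter around it: the allowance counts for more than the median; the barrier at ωB97M-V/def2-TZVP of a next step computed alike is estimated by its barrier at B3LYP-D3(BJ)/def2-SVP with the class's median added, give or take 2.7 kcal/mol: the sum lay that near in eight of ten or more of the steps counted. If nothing is added, this step's barrier at B3LYP-D3(BJ)/def2-SVP is 3.0 kcal/mol off the one at ωB97M-V/def2-TZVP; with the median added the sum reads 60.3 kcal/mol and misses by 3.8 kcal/mol: outside the allowance; here the barrier at B3LYP-D3(BJ)/def2-SVP taken as it is lies nearer than the sum. This step is itself among the 223 steps counted.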